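Faced with `CC(C)[C:4]#[N+:1][O-:6].Br[C:5]#[CH:9]>>CC(C)[c:4]1[n:1][o:6][c:5](Br)[cH:9]1`, the forecaster thought at once of the bromine on C5 and expected it to lower the empty orbital of the alkyne a little. The forecaster reasoned that this should speed the step a little.

As drawn, from left to right, this step is a 1,3-dipolar cycloaddition of a nitrile oxide to an alkyne. Partner A is `CC(C)[C:4]#[N+:1][O-:6]`, which bears N1, C4 and O6, and partner B is `[CH:9]#[C:5]Br`, which bears C5 and C9. Reading the drawing: C4 carries the isopropyl group, C5 the bromine and C9 its hydrogen. C4-C9 and O6-C5 are the two new bonds, and they close a five-membered ring of C4, N1, O6, C5 and C9. Partner A brings three of those ring atoms and partner B brings two.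

Back to the forecast. The forecaster reasoned that the carbon-carbon interaction should be the stronger overlap. It thought the bromine should make C5 a poorer site for bond formation. It inferred that the carbon-carbon distance should be the shorter of the two at the saddle point. For the height of the climb, the forecaster judged the alkyne a dipolarophile of moderate activation and assumed a barrier to match. With a strongly exothermic ring closure and long partial bonds, the forecaster concluded that the transition state should be early.

Now the calculation. The path runs in one stage, and the saddle point carries a single imaginary frequency of 431i cm-1. There are two forming bonds, so that mode has two stretches to look at. Looking at the motion itself, C4-C9 makes up 64% of the stretching of the two forming bonds in the imaginary mode, and O6-C5 makes up 36% of the stretching of the two forming bonds in the imaginary mode.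

Next, the geometry, one bond at a time. The optimised structure has C4-C9 at 2.22 Å at the transition state. The forecast of 2.20 Å for C4-C9 proved 0.02 Å too short, which counts as a hit. The carbon-oxygen contact stands in the same structure with O6-C5 at 2.41 Å. The forecast of 2.50 Å for O6-C5 proved 0.09 Å too long, which counts as a hit. For scale, compare C4-C9 at 1.43 Å at the product end of the path and O6-C5 at 1.34 Å.

Energies next. Unless something else is named, barriers are counted from the separated molecules and given in electronic energy, in the gas phase, at ωB97M-V/def2-TZVP//B3LYP-D3(BJ)/def2-SVP. The split into distortion and interaction comes from the geometry level: the 14.3 kcal/mol of electronic energy to distort partner A, the 6.9 kcal/mol of electronic energy to distort partner B and the electronic interaction energy of -10.2 kcal/mol between them add up to the barrier of 11.0 kcal/mol in electronic energy above the separated molecules at B3LYP-D3(BJ)/def2-SVP in the gas phase. The headline figure is a barrier of 15.1 kcal/mol in electronic energy above the separated molecules at ωB97M-V/def2-TZVP//B3LYP-D3(BJ)/def2-SVP in the gas phase. The blind forecast of 13.0 kcal/mol for the barrier in electronic energy above the separated molecules at ωB97M-V/def2-TZVP//B3LYP-D3(BJ)/def2-SVP in the gas phase proved 2.1 kcal/mol too low. For the step as a whole, the calculation has a reaction energy that comes to -87.6 kcal/mol in electronic energy between the separate, relaxed molecules of the two sides at ωB97M-V/def2-TZVP//B3LYP-D3(BJ)/def2-SVP in the gas phase.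

The remaining question is the look of the saddle point, so the electronic structure comes in here. By bond order is meant the Wiberg bond order in the IAO basis, by charge the IAO charge, at B3LYP-D3(BJ)/def2-SVP. The two forming bonds stand at a bond order of 0.26 for C4-C9 at the transition state and a bond order of 0.17 for O6-C5. The three bonds already present on the partners stand at a bond order of 1.42 for N1-O6, a bond order of 2.14 for C4-N1 and a bond order of 2.59 for C9-C5. Between the partners, partner A has given up 0.04 e of charge at the transition state, and partner B has taken up 0.04 e of charge at the transition state. As for progress along the path, C4-C9 has made 21% of its change in bond order at the transition state, and O6-C5 has made 15% of its change in bond order. On average the two forming bonds stand at 18% of their change in bond order, with a synchronicity of 0.84 at the transition state. The blind forecast that the transition state would be early holds: the saddle point is early.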